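Which bonds are new and which are gone between the two sides of this step, what does the calculation give for it, and what does that say for a further step of its class? On the reactant side, `CO[C:3](=[S:9])[O:6][c:1]1ccc(C(=O)N(C)C)cc1`, C3 bears three groups: a methoxy group, S9 joined by a double bond, and O6 joined by a single bond. O6 links C3 to C1, a carbon of a benzene ring, and the ring carbon opposite C1 bears the dimethylamide group. This molecule is a thionocarbonate, with a methyl group on one oxygen and the aryl group on the other. On the product side, `CO[C:3]([S:9][c:1]1ccc(C(=O)N(C)C)cc1)=[O:6]`, C3 has O6 as its carbonyl oxygen, joined by a double bond, and S9 joined by a single bond, and S9 links C3 to C1. This molecule is a thiocarbonate, with its aryl group on sulfur. The step drawn here, read from left to right, is a 1,3 shift of an aryl group from oxygen to sulfur in O-aryl thiono compounds. One bond forms and one breaks, and both end at C1. The C1-S9 bond is new on the product side. The C1-O6 bond is lost. Beyond these two partners, C1 has only its two ring neighbours, and each of those carries a hydrogen. Within the central unit, O6-C3 rises to a double bond and C3-S9 drops to a single bond. In the dimethylamide group, the carbonyl carbon is bonded directly to the ring, and the nitrogen bears two methyl groups. The energies are electronic, in the gas phase; the geometries come from B3LYP-D3(BJ)/def2-SVP and stay the same at both levels; reaction energies are differences between the reactant and the product, each at its lowest located minimum. For this step the calculation gives a reaction energy of -13.3 kcal/mol at M06-2X/def2-TZVP and of -14.6 kcal/mol at ωB97M-V/def2-TZVP; that is a shift of -1.3 kcal/mol. Among the 253 steps counted for this class, the median shift is -1.2 kcal/mol, with eight of ten between -1.5 kcal/mol and -1.1 kcal/mol; this step, one of those counted, lies inside that span. For a further step of this class, take 1.2 kcal/mol off its reaction energy at M06-2X/def2-TZVP to estimate the one at ωB97M-V/def2-TZVP, give or take 0.3 kcal/mol, as far as that span reaches from the median; the margin tells how well the one level can stand in for the other in this class, not how accurate either is. On this step: -13.3 kcal/mol less 1.2 kcal/mol gives -14.5 kcal/mol; the value computed at ωB97M-V/def2-TZVP is -14.6 kcal/mol, 0.1 kcal/mol away, inside the margin; if the 1.2 kcal/mol is left out, the gap comes to 1.3 kcal/mol.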